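`CC(C)O[C@@H:9]1[C:6](C)=[CH:8][S:5]1`

What happens to the ring opening when the isopropoxy group on C9 is replaced by a 2-furyl group?

One group is exchanged and nothing else: the isopropoxy group on C9 makes way for a 2-furyl group. The two reactants are `CC1=CS[C@@H]1OC(C)C` for the isopropoxy member and `CC1=CS[C@H]1c1ccco1` for the 2-furyl member. Each holds a four-membered ring. Now look at the isopropoxy reaction as drawn, with its reacting atoms labelled: `CC(C)O[C@@H:9]1[C:6](C)=[CH:8][S:5]1>>CC(C)O/[CH:9]=[C:6](\C)[CH:8]=[S:5]`. The 2-furyl reaction carries the same labels: `C[C:6]1=[CH:8][S:5][C@H:9]1c1ccco1>>C/[C:6]([CH:8]=[S:5])=[CH:9]\c1ccco1`.

Read the bonds off the drawing. S5-C9 breaks, and that opens the ring. C6-C9 rises to a double bond, S5-C8 rises to a double bond, and C8-C6 drops to a single bond. The exchanged group sits directly on C9, an atom that loses a bond. This leaves three questions open. What does the exchange do to the barrier? What does the bond on that carbon look like at each transition state? Where does each step end?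

Start with the barrier. Unless something else is named, an energy here is an electronic energy at ωB97M-V/def2-TZVP on geometries from B3LYP-D3(BJ)/def2-SVP in the gas phase and a barrier is counted from the reactant at its lowest located minimum. On that footing, from the isopropoxy member to the 2-furyl member the barrier in electronic energy above the reactant at its lowest located minimum at ωB97M-V/def2-TZVP//B3LYP-D3(BJ)/def2-SVP in the gas phase goes up by 8.2 kcal/mol, from 14.4 kcal/mol to 22.6 kcal/mol.

Now turn to the transition states, and take the breaking bond, S5-C9, on the carbon that carries the exchanged group. How long is it there, and how much of its change in bond order has it made? Bond orders are Wiberg bond orders in the IAO basis, at B3LYP-D3(BJ)/def2-SVP. The two members are about the same in the S5-C9 distance and the share of its change in bond order that S5-C9 has made, all at the transition state.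

And where on the path does each saddle point stand? The transition state is central in both members.

Next comes the end of the step. Each product is an open chain, `C/[C:6]([CH:8]=[S:5])=[CH:9]\OC(C)C` for the isopropoxy member and `C/[C:6]([CH:8]=[S:5])=[CH:9]\c1ccco1` for the 2-furyl member, with sulfur doubly bonded to C8. The reaction energy in electronic energy between the reactant and the product, each at its lowest located minimum at ωB97M-V/def2-TZVP//B3LYP-D3(BJ)/def2-SVP in the gas phase for the 2-furyl member, -7.1 kcal/mol, is higher than that for the isopropoxy member, -9.6 kcal/mol.

Finally, set the two barriers side by side once more, this time at the level of the geometries. The barrier in electronic energy above the reactant at its lowest located minimum at B3LYP-D3(BJ)/def2-SVP in the gas phase for the 2-furyl member, 13.8 kcal/mol, is higher than that for the isopropoxy member, 8.8 kcal/mol.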